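On the left of the drawing stand the substrate and the furan, on the right the product: `CCc1cc(N)c2cc(NC(=O)/[CH:1]=[CH:2]/c3ccc(C(F)(F)F)cc3)ccc2n1.o1[cH:5][cH:6][cH:9][cH:3]1>>CCc1cc(N)c2cc(NC(=O)[C@H:1]3[C@H:2](c4ccc(C(F)(F)F)cc4)[C@H:5]4O[C@@H:3]3[CH:9]=[CH:6]4)ccc2n1`. The substrate is built on a two-ring nitrogen heterocycle with an ethyl group and an amino group on one ring and an amide nitrogen on the other. The carbonyl carbon of that amide is joined to C1, C1 is double-bonded to C2, and C2 carries a benzene ring with a trifluoromethyl group. The furan is a five-membered ring with one oxygen. That oxygen is bonded to C5 and C3, and the carbons run C5, C6, C9, C3 around the ring. In the product C2 is bonded to C5, C1 is bonded to C3, and the oxygen bridges C5 and C3. C1-C2, C5-C6 and C9-C3 each drop to a single bond, and C6-C9 becomes a double bond. In kind, the step is a Diels-Alder reaction.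

The forecaster was shown the drawings, the bonds that change, the method and what was asked, and no number. The forecaster reasoned that furan would be a poor diene because reaction would cost it the stabilisation of its aromatic ring. The forecaster judged the alkene to be only modestly activated, with an amide carbonyl as a weaker acceptor than an ester or ketone. The forecaster expected the aryl group on C2 to lose its conjugation on reaction and to add to the cost. It thought the trifluoromethyl group would help a little. The forecaster assumed that the large flat substrate would hold the furan by stacking and by contact with the amide hydrogen, and that this hold would add to the climb. The forecaster concluded that the costs should outweigh the help.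

For the two new bonds, the forecaster reasoned that electrons should flow from the furan alpha carbon into the alkene. The forecaster pictured C2 as the electrophilic end of the alkene, being beta to the carbonyl. It expected C2-C5 to be the shorter of the two forming bonds at the transition state. The forecaster thought the aryl group would temper this, and it reasoned that the group could stabilise charge at C2. A moderate gap between the two lengths was therefore expected.

Now to the numbers. The coordinates and energies stem from OrbMol v2 (a neural network potential). The potential aims to copy ωB97M-V/def2-TZVPD. A small network taught on like steps at the potential's target DFT level corrected geometries and energies alike. For what follows, gas-phase electronic energy is meant, counted from the complex of the two partners. The step comes with a barrier of 25.9 kcal/mol, and the blind forecast of 27.0 kcal/mol for the barrier turned out 1.1 kcal/mol too high. Next comes a reaction energy of -3.7 kcal/mol from one end of the path to the other. A single arrangement and conformer of the partners was followed, and a lower one may exist.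

Then the bonds themselves. GFN2-xTB supplied the Wiberg bond orders and the charges. The two new bonds show a C2-C5 bond order of 0.39 at the transition state and a C1-C3 bond order of 0.36. The alkene bond stands at a C1-C2 bond order of 1.39. Around the furan ring the computation finds a C5-C6 bond order of 1.28, a C6-C9 bond order of 1.57 and a C9-C3 bond order of 1.29.

Lengths are what a bench chemist pictures most easily. As drawn single bonds in the product, the new links come to C2-C5 at 1.57 Å at the product end of the path and C1-C3 at 1.57 Å at the end of the path. The computed saddle point has C2-C5 of length 2.07 Å in the transition state, and the forecast of 2.10 Å for C2-C5 came out 0.03 Å too long. The other new bond sits at C1-C3 at 2.13 Å at the saddle, and the guess of 2.28 Å for C1-C3 came out 0.15 Å too long. The carbonyl group on the alkene lies away from the diene (exo), and the other approach is not told here.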